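Start with what you can read off the drawing: `CC[C:5]#[N+:9][N-:1]C.CO[C:3](C)=[CH2:6]>>CC[C:5]1=[N:9][N:1](C)[C@:3](C)(OC)[CH2:6]1`. On the left, C5 carries an ethyl group, N1 carries a methyl group, and N9 stands between them. On the right, C3 carries a methyl group and a methoxy group, while C6 is a bare methylene end.

The step drawn here, read from left to right, is a 1,3-dipolar cycloaddition of a nitrile imine to an alkene.

Which bonds form? Two new bonds form, C5-C6 and N1-C3, and they close a ring of five atoms in the product. C6-C3 drops to a single bond, and C5-N9 drops to a double bond.

How high should the climb be? The forecaster reasoned that the methoxy group should make the alkene electron-rich and lower the barrier against a plain alkene. The forecaster argued, mistakenly, that the ethyl group would stabilise the dipole's empty orbital, whose energy an alkyl donor tends to raise. Small substituents on the alkene should add little penalty. And the far end of the step? The forecaster thought of the dipole as a high-energy species. It reasoned that two pi bonds becoming two sigma bonds should release energy.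

Before any number, fix the convention: unless the sentence names something else, read every energy as electronic energy at ωB97M-V/def2-TZVP on geometries from B3LYP-D3(BJ)/def2-SVP in the gas phase and every barrier as measured from the separated molecules. The calculation gives a barrier that comes to 9.1 kcal/mol above the separated molecules, in electronic energy at ωB97M-V/def2-TZVP//B3LYP-D3(BJ)/def2-SVP in the gas phase. The blind forecast of 9.0 kcal/mol for the barrier in electronic energy above the separated molecules at ωB97M-V/def2-TZVP//B3LYP-D3(BJ)/def2-SVP in the gas phase turned out 0.1 kcal/mol too low, which counts as a hit.

Now go from one kind of energy to the next. Zero-point energy is the vibrational energy that a molecule keeps even in its lowest state. With it you get a barrier that comes to 9.7 kcal/mol above the separated molecules, in electronic energy with zero-point energy at ωB97M-V/def2-TZVP//B3LYP-D3(BJ)/def2-SVP in the gas phase. Enthalpy brings a barrier that comes to 9.4 kcal/mol above the separated molecules, in enthalpy at ωB97M-V/def2-TZVP//B3LYP-D3(BJ)/def2-SVP in the gas phase. What about free energy? The climb stands at a barrier that comes to 21.9 kcal/mol above the separated molecules, in free energy (harmonic, 1 atm) at ωB97M-V/def2-TZVP//B3LYP-D3(BJ)/def2-SVP in the gas phase. Treat the low modes after Grimme and you reach a barrier that comes to 22.8 kcal/mol above the separated molecules, in free energy (low modes after Grimme, 1 atm) at ωB97M-V/def2-TZVP//B3LYP-D3(BJ)/def2-SVP in the gas phase. Now switch the standard state: the harmonic treatment comes out as a barrier that comes to 20.0 kcal/mol above the separated molecules, in free energy (harmonic, 1 M) at ωB97M-V/def2-TZVP//B3LYP-D3(BJ)/def2-SVP in the gas phase. The Grimme treatment comes out as a barrier that comes to 20.9 kcal/mol above the separated molecules, in free energy (low modes after Grimme, 1 M) at ωB97M-V/def2-TZVP//B3LYP-D3(BJ)/def2-SVP in the gas phase.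

From where do you count? All of these start at the separated molecules. Now start the count at the complex of the two partners, and you find a barrier that comes to 13.1 kcal/mol above the complex of the two partners, in electronic energy at ωB97M-V/def2-TZVP//B3LYP-D3(BJ)/def2-SVP in the gas phase. The same zero in free energy yields a barrier that comes to 14.8 kcal/mol above the complex of the two partners, in free energy (harmonic, 1 atm) at ωB97M-V/def2-TZVP//B3LYP-D3(BJ)/def2-SVP in the gas phase. How far apart do the two zeros lie at the geometry level? Counted from the complex of the two partners the barrier in electronic energy at B3LYP-D3(BJ)/def2-SVP in the gas phase is 6.3 kcal/mol higher than counted from the separated molecules. The depth of the complex is no sharp number here: in a double-zeta basis close partners borrow each other's basis functions, and that lowers both the complex and the transition state by a few kcal/mol against the separated molecules.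

Where does the step lead? The path has a reaction energy that comes to -65.9 kcal/mol between the minima at the two ends of the path, in electronic energy at ωB97M-V/def2-TZVP//B3LYP-D3(BJ)/def2-SVP in the gas phase. The geometry level has a reaction energy that comes to -58.2 kcal/mol between the minima at the two ends of the path, in electronic energy at B3LYP-D3(BJ)/def2-SVP in the gas phase. The calculation also has a reaction energy that comes to -69.8 kcal/mol between the separate, relaxed molecules of the two sides, in electronic energy at ωB97M-V/def2-TZVP//B3LYP-D3(BJ)/def2-SVP in the gas phase. The blind forecast of -50.0 kcal/mol for the reaction energy in electronic energy between the separate, relaxed molecules of the two sides at ωB97M-V/def2-TZVP//B3LYP-D3(BJ)/def2-SVP in the gas phase turned out 19.8 kcal/mol too high.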